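Start with the groups at the reacting atoms in `CC[C:5](=[O:4])[N-:1][N+:3]#[C:2]c1ccccc1>>CC[c:5]1[o:4][c:2](-c2ccccc2)[n:3][n:1]1`: an ethyl group sits on the carbonyl carbon C5, and a phenyl ring sits on C2. The step drawn here, read from left to right, is a ring closure of an N-acyl nitrile imine to a 1,3,4-oxadiazole. What do you see in the reactant when you read along its chain? You begin at the carbonyl oxygen O4, which is double-bonded to C5. From C5 you pass to N1, which carries a formal negative charge and has single bonds to C5 and N3. N3 carries a formal positive charge and is triply bonded to C2. That gives you an open chain of five atoms, O4, C5, N1, N3 and C2, with O4 at one end and C2 at the other. The two formal charges sit on neighbouring nitrogens, and the molecule as a whole is neutral.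

Which bonds must change? Set the two structures side by side and you find one new bond: C2-O4 forms. Does any bond break? None does, and the other three changes are changes of order. C5-O4 drops to a single bond. N1-C5 rises to a double bond. C2-N3 drops from a triple to a double bond. What is new in the product? You now have a closed ring of five atoms with no formal charges. In that ring, C2 bears the phenyl ring and C5 bears the ethyl group, and O4 links these two carbons.

The geometries come from B3LYP-D3(BJ)/def2-SVP; the barriers, electronic energies in the gas phase, count from the reactant at its lowest located minimum. -0.3 kcal/mol: by so much this step's barrier moves from B3LYP-D3(BJ)/def2-SVP, 6.5 kcal/mol, to B3LYP-D3(BJ)/def2-TZVP, 6.2 kcal/mol. Of its class 97 steps are computed alike: for them that move has a median of -0.2 kcal/mol, and eight of ten lie between -0.9 kcal/mol and -0.1 kcal/mol: this step lies inside that span. The class's median move, -0.2 kcal/mol, is small: what counts on a next step of this class computed alike is the allowance: the barrier at B3LYP-D3(BJ)/def2-SVP with the median added came within 0.7 kcal/mol of the barrier at B3LYP-D3(BJ)/def2-TZVP in eight of ten or more of these steps. For this step the sum is 6.3 kcal/mol and the barrier at B3LYP-D3(BJ)/def2-TZVP 6.2 kcal/mol: 0.1 kcal/mol apart, within the allowance; without the median added the miss is 0.3 kcal/mol; this step is one of the 97 steps counted.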